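Let us put both molecules on the board and read what hangs on the reacting carbons. The diene is `CC/[CH:3]=[CH:1]/[C:9](C)=[CH2:5]`. Its end C3 carries an ethyl group, C1 carries only hydrogen, C9 carries a methyl group, and C5 is a plain methylene end. The other molecule is `N#C/[CH:7]=[CH:6]/Cl`, with a cyano group on C7 and a chlorine on C6, the two placed trans across the double bond.

Now we draw the product, `CC[C@@H:3]1[CH:1]=[C:9](C)[CH2:5][C@H:6](Cl)[C@H:7]1C#N`, and follow the lines. C5-C6 forms and C3-C7 forms, so a cyclohexene closes. C5-C9 drops to a single bond, C1-C3 drops to a single bond, and C6-C7 drops to a single bond. C9-C1 rises to a double bond. So the ethyl-bearing carbon ends up beside the cyano-bearing carbon, and the methylene ends up beside the chlorine-bearing carbon. At the saddle point the reacting atoms form a ring of six atoms, and the approach is exo.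

The saddle point and the minima on both sides are optimised at B3LYP-D3(BJ)/def2-SVP in the gas phase. The other levels are single points on those geometries. Before any energy is written on the board, we fix our convention: unless something else is named, an energy here is an electronic energy at B3LYP-D3(BJ)/def2-SVP in the gas phase, and a barrier is counted from the separated molecules.

What do we want to know? How high is the barrier, and by how much does that number differ when we hand the same structures to another level?

We take the shifts one level at a time. In electronic energy in the gas phase, the change from B3LYP-D3(BJ)/def2-SVP to B3LYP/6-31G(d)//B3LYP-D3(BJ)/def2-SVP raises the barrier, counted from the separated molecules, by 10.1 kcal/mol. Next in our list, in electronic energy in the gas phase, the change from B3LYP-D3(BJ)/def2-SVP to PBE0-D3(BJ)/def2-SVP//B3LYP-D3(BJ)/def2-SVP lowers the barrier, counted from the separated molecules, by 1.6 kcal/mol. For the remaining level, in electronic energy in the gas phase, the change from B3LYP-D3(BJ)/def2-SVP to ωB97M-V/def2-TZVP//B3LYP-D3(BJ)/def2-SVP raises the barrier, counted from the separated molecules, by 6.9 kcal/mol.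

Now we write the barriers themselves in one row: with the saddle point and the minima on both sides kept as optimised at B3LYP-D3(BJ)/def2-SVP, the barrier in electronic energy above the separated molecules in the gas phase comes to 11.1 kcal/mol at B3LYP-D3(BJ)/def2-SVP, 21.2 kcal/mol at B3LYP/6-31G(d), 9.5 kcal/mol at PBE0-D3(BJ)/def2-SVP and 18.0 kcal/mol at ωB97M-V/def2-TZVP.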